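I start with the drawing: `CC[C@H]1[C@H](C=O)[C@@H:7]2[C:4](=O)[O:3][C@H:9]1[CH:6]=[CH:5]2>>O=[C:4]=[O:3].CC[C@H]1[C@H](C=O)[CH:7]=[CH:5][CH:6]=[CH:9]1`. C4 is a carbonyl carbon, and it is bonded to O3 and C7. O3 is bonded to C9. That makes C4 and O3 a lactone bridge between C7 and C9. C7 stands next to the ring carbon with the formyl group. C9 stands next to the ring carbon with the ethyl group. C5 and C6 are the alkene carbons, and they link C7 to C9 on the other side. The carbocycle has six ring atoms.

As drawn, from left to right, this step is a retro-Diels-Alder loss of carbon dioxide from the bicyclic adduct of a 2-pyrone and an alkene.

What must happen? Two bonds break, C7-C4 and C9-O3. C4 and O3 leave as carbon dioxide, and O3-C4 rises to a double bond. C7-C5 and C6-C9 rise to double bonds. C5-C6 drops to a single bond. What stays behind is the diene `CC[C@@H]1C=CC=C[C@H]1C=O`.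

What should that look like from the structures alone? The forecaster pictured both bridge bonds breaking at once. It expected a single transition state, with no intermediate and one stage. The forecaster reasoned that C9-O3 was the weaker and more polar bond. It expected C7-C4, the stiffer bond, to lag, with C9-O3 leading. The forecaster argued that two strong single bonds would have to be partly broken before the new double bonds paid back. It concluded that this cost would set the barrier. The forecaster judged the driving force moderate, so it expected a transition state near the middle of the path.

Now I follow the path. The setting, unless another is named: electronic energy, B3LYP-D3(BJ)/def2-SVP, the gas phase, with a barrier measured from the minimum at the reactant end of the path. Bond orders are Wiberg bond orders in the IAO basis and charges are IAO charges. I fix on C7-C4 and C9-O3 now. 51% into the stretch of the path in which the bonds change, the electronic energy at B3LYP-D3(BJ)/def2-SVP in the gas phase stands at 31.5 kcal/mol above the minimum at the reactant end of the path; C7-C4 is 1.78 Å long (bond order 0.61), C9-O3 is 2.19 Å long (0.28).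

Where does the transition state lie? The transition state lies at 52% of the stretch of the path in which the bonds change. The blind forecast that the transition state would be central holds: judged by how far the bond changes have come at the transition state, 54% on average (under 40% early, over 60% late), the transition state is central; the per cent of the stretch says where it lies on the way, which is another measure.

Do C7-C4 and C9-O3 change together or one after the other? The blind forecast that C9-O3 would change before C7-C4 along the path holds: along the path C9-O3 changes before C7-C4. C9-O3 reaches half of its change at 39% of the stretch of the path in which the bonds change, and C7-C4 reaches half of its change at 60% of that stretch. For the shape of the whole path, the blind forecast that the path would run in one stage holds: along the path the bonds change in one stage.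

How high is the barrier? The calculation gives a barrier of 38.3 kcal/mol at ωB97M-V/def2-TZVP//B3LYP-D3(BJ)/def2-SVP in the gas phase, in electronic energy, above the minimum at the reactant end of the path. The path itself has a barrier of 31.5 kcal/mol at B3LYP-D3(BJ)/def2-SVP in the gas phase, in electronic energy, above the minimum at the reactant end of the path. The blind forecast of 33.0 kcal/mol for the barrier in electronic energy above the minimum at the reactant end of the path at B3LYP-D3(BJ)/def2-SVP in the gas phase lies 1.5 kcal/mol over the calculated value and counts as a hit.

I go back to C7-C4 and C9-O3, on the far side of the barrier. 77% into the stretch of the path in which the bonds change, the electronic energy at B3LYP-D3(BJ)/def2-SVP in the gas phase stands at 23.0 kcal/mol above the minimum at the reactant end of the path; C7-C4 is 2.11 Å long (bond order 0.23), C9-O3 is 2.36 Å long (0.07). The path goes on beyond the point at 77% of that stretch: the energy there is still 30.7 kcal/mol above the minimum at the product end of the path. The step carries a reaction energy of -7.7 kcal/mol at B3LYP-D3(BJ)/def2-SVP in the gas phase, in electronic energy, between the minima at the two ends of the path.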